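The drawn reaction is `Oc1c(c[nH]c(=O)c1C(/[CH:9]=[CH:7]/C=C/C=C/[C@@H](CO)CC)=O)[C@]1(O)CC[C@@H](O)CC1.[CH:8]1=[CH:6][CH:1]=[CH:2]C1>>C(=C\[C@@H](CO)CC)/C=C/[C@@H:7]1[C@H:9]([C@H:8]2C[C@@H:2]1[CH:1]=[CH:6]2)C(=O)c1c(c([C@]2(CC[C@H](O)CC2)O)c[nH]c1=O)O`.

On the left stand the substrate and the cyclopentadiene. In the substrate C7 and C9 share a double bond. C9 carries the ketone carbon, and C7 carries a chain with two further double bonds. In the cyclopentadiene C2 is double-bonded to C1 and C6 to C8, and a methylene group closes the ring between C2 and C8. On the right C7 is bonded to C2 and C9 to C8, so two new bonds form. C7-C9, C2-C1 and C6-C8 each drop to a single bond, and C1-C6 turns into a double bond. Read left to right, the step is a Diels-Alder reaction.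

What should the structures suggest? The forecaster had the structures, the changing bonds, the method and the questions, and no number. The forecaster reasoned that the ring hydroxyl group next to the ketone would work like a built-in mild acid catalyst. The forecaster judged that polarisation would place the greatest electrophilic character on C7. It expected C2 to attack there first. The forecaster pictured C7-C2 as the leading bond and C9-C8 as the lagging one. The chain on C7 should keep that difference moderate. For the barrier, the cyclopentadiene should be a reactive diene, pre-planarised for the addition. The forecaster thought the substituent on C7 would add some hindrance and cost some conjugation. It reasoned that the acid-like activation would offset this cost. It also reasoned that dispersion attraction to the large ring system would help in the gas phase.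

What does the step cost in energy? The structures and energies rest on OrbMol v2 (a neural network potential). The potential approximates ωB97M-V with def2-TZVPD. Geometries and energies both include a correction from a small network taught on like steps at the potential's target DFT level. Gas-phase electronic energy is meant, counted from the isolated molecules. The computation returns a barrier of 13.9 kcal/mol. The blind forecast of 10.0 kcal/mol for the barrier turned out 3.9 kcal/mol too low. The overall change carries a -25.5 kcal/mol reaction energy between the isolated, relaxed molecules of both sides. The barrier comes from a single starting conformer.

How far have the drawn bonds changed at the saddle point? GFN2-xTB provided the Wiberg bond orders and the charges. The two forming bonds show a C7-C2 bond order of 0.34 at the saddle and a C9-C8 bond order of 0.29. The double bond of the substrate shows a C7-C9 bond order of 1.39. Within the cyclopentadiene ring the structure has a C2-C1 bond order of 1.43, a C1-C6 bond order of 1.41 and a C6-C8 bond order of 1.47.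

Where does the charge go? The cyclopentadiene has given up electron density at the saddle point, and the substrate has taken up electron density at the transition state.

What distances separate the joining carbons? Both new bonds appear with a C7-C2 separation of 1.57 Å at the product end and a C9-C8 distance of 1.57 Å at the product end of the path.

Now C7 and C2: the computed saddle point shows a C7-C2 length of 2.14 Å at the saddle. The guess of 2.10 Å for C7-C2 ended up 0.04 Å too short.

Then C9 and C8: the computation finds C9-C8 of length 2.26 Å at the transition state. The forecast of 2.50 Å for C9-C8 lay 0.24 Å too long. The carbonyl group on the alkene lies away from the diene (exo), and the other approach is not told here.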